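What stands on the reacting atoms in `Oc1ccc([C@H]2C(c3cc(O)cc(O)c3)=C(Cc3cc[c:7]([O-:8])cc3)c3cc(O)cc(O)c32)cc1.[CH3:6][Cl:5]>>Oc1ccc([C@H]2C(c3cc(O)cc(O)c3)=C(Cc3cc[c:7]([O:8][CH3:6])cc3)c3cc(O)cc(O)c32)cc1.[Cl-:5]`? O8 bears the negative charge and sits on C7, a carbon of a benzene ring. The ring carbon para to C7 carries a methylene group, and that group joins the ring to the rest of the substrate. C6 carries three hydrogens and Cl5. On the right of the arrow, O8 and C6 form part of a methoxy group on the ring, and Cl5 stands alone as chloride.

Which bonds must change? O8-C6 forms and C6-Cl5 breaks. The step drawn here, read from left to right, is a displacement of halide from an alkyl halide by an aryloxide.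

What might one expect from these structures? The forecaster reasoned that the charge on O8 was spread into the ring. The forecaster concluded that this oxygen was a weaker base than an alkoxide. The climb should then lie above that of an alkoxide and near that of chloride exchange at a methyl carbon. The forecaster thought that forming the ether and chloride would pull the barrier down a little. The forecaster judged the reaction moderately exothermic. The forecaster pictured a fairly symmetric arrangement around C6 with O8-C6 long and C6-Cl5 stretched.

How long are the two bonds at the transition state? The optimised structure has lengths of 2.05 Å for O8-C6 and 2.20 Å for C6-Cl5 at the transition state, with an angle O8-C6-Cl5 of 178° at the transition state. For comparison, the calculation has C6-Cl5 at 1.82 Å at the reactant end of the path and O8-C6 at 1.43 Å at the product end of the path. Concerning the new bond, the blind forecast of 2.00 Å for O8-C6 at the transition state is 0.05 Å shorter than the calculated value and counts as a hit. The forecast of 2.15 Å for C6-Cl5 is 0.05 Å shorter than the calculated value and counts as a hit.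

Next comes the bonding at the same geometry. By bond order is meant the Wiberg bond order from GFN2-xTB, by charge the GFN2-xTB charge, on the potential's geometries. The saddle point shows a bond order of 0.36 for O8-C6 at the transition state, a bond order of 0.51 for C6-Cl5 and a bond order of 1.30 for O8-C7.

Which partner gives charge to which? The substrate has given up charge at the transition state, and the chloromethane has taken up charge at the transition state.

How high is the climb? Energies are given in electronic energy from OrbMol v2 in the gas phase and a barrier is counted from the complex of the two partners, unless something else is named. The level is a learned one: OrbMol v2, a neural network potential that copies ωB97M-V/def2-TZVPD; only one starting conformer was followed. The calculation finds a 10.1 kcal/mol barrier. The blind forecast of 16.0 kcal/mol for the barrier lies 5.9 kcal/mol over the calculated value.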